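Which bonds have to be made and broken in the step `CC(=O)c1ccc([C@H:3]2[CH:9]=[CH:7][CH2:5][N:6]=[N:2]2)cc1>>CC(=O)c1ccc(/[CH:3]=[CH:9]\[CH:7]=[CH2:5])cc1.[N:6]#[N:2]`?

C3-N2 and C5-N6 break. As for making, no pair of atoms is joined on the right that was unjoined on the left: the new features are changes of bond type between atoms that are already neighbours.

As drawn, from left to right, this step is a retro-Diels-Alder loss of dinitrogen from a 3,6-dihydropyridazine to a diene.

Take the left side, which is one molecule. Its core is a six-membered ring of four carbons and two adjacent nitrogens. Going round it once, C3 is singly bonded to N2, N2 is doubly bonded to N6, N6 is singly bonded to C5, C5 is singly bonded to C7, C7 is doubly bonded to C9, and C9 is singly bonded back to C3. C3 carries one hydrogen and a benzene ring, and it is drawn as a stereocentre. That benzene ring bears an acetyl group in the para position. C5 is a methylene carbon with two hydrogens, C7 and C9 carry one hydrogen each, and the two nitrogens carry none.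

The right side holds two molecules. One is dinitrogen, built from N6 and N2, and N6-N2 rises to a triple bond. The other is an open-chain diene with its carbons in the row C3, C9, C7, C5. C3-C9 rises to a double bond. C7-C5 rises to a double bond as well, which gives a methylene end at C5. C9-C7 drops to a single bond. C3 keeps its hydrogen and the para-acetylphenyl group, and it is drawn with that group on the same side of the double bond as C7.

The geometries come from B3LYP-D3(BJ)/def2-SVP and stay the same at both levels; electronic energies in the gas phase are used throughout; by reaction energy is meant the difference between the separate, relaxed molecules of the two sides. At B3LYP-D3(BJ)/def2-SVP this step's reaction energy is -35.1 kcal/mol; at ωB97M-V/def2-TZVP it is -38.6 kcal/mol; that is a shift of -3.5 kcal/mol. For this class (345 counted steps), the shift has a median of -5.0 kcal/mol, eight of ten from -6.5 kcal/mol to -3.4 kcal/mol; among those counted, this step lies inside that span. For a further step in this class, its reaction energy at B3LYP-D3(BJ)/def2-SVP less 5.0 kcal/mol stands for the one at ωB97M-V/def2-TZVP, allowing 1.6 kcal/mol, as far as that span reaches from the median; the margin is on the shift between the two levels alone, not on how accurate either level is. Worked on this step, -35.1 kcal/mol less 5.0 kcal/mol makes -40.1 kcal/mol, where ωB97M-V/def2-TZVP gives -38.6 kcal/mol; the difference, 1.5 kcal/mol, is inside the margin.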